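The forecaster could see the drawn structures, the bonds that change and what was being asked. It could see no length, no bond order and no energy from the calculation. The reactant is `[H]/N=C/NC=O`, labelled `[H]/[N:4]=[CH:2]/[NH:3][CH:8]=[O:6]`. A formyl group, carbon C8 with its hydrogen H8 and its oxygen O6, hangs on nitrogen N3. N3 is bonded to carbon C2, and C2 is double-bonded to the imine nitrogen N4. On the product side stand `[C-:8]#[O+:6]` and `[NH-:3][CH+:2][NH2:4]`. Between the two drawings N4-H8 forms, C8-H8 breaks and N3-C8 breaks. The reacting atoms H8, C8, N3, C2 and N4 make a ring of five atoms at the transition state.

The forecaster reasoned that a ring of this size would force the hydrogen to be handed over at a tight angle, and that this should raise the barrier. It thought that the lone pair on N4 would take up a hydrogen readily. It expected both fragments to be stable ones. Against that, the forecaster argued that the amide bond N3-C8 would be strengthened by the neighbouring carbonyl oxygen, and that pulling a hydrogen off a carbonyl carbon would be costly. The forecaster concluded that the barrier should be a high one. For N3-C8 it expected a bond stretched at the transition state but not yet broken, since C8 would be turning toward a linear fragment. The forecaster pictured H8 between its two partners and somewhat closer to N4, because it judged the acceptor lone pair to be well placed. With making and breaking both thought to be about equally advanced, the forecaster expected a central transition state.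

The data set of Grambow, Pattanaik and Green reports no path followed down from this saddle point; it checked that the motion of the imaginary mode fits the bonds that change. The saddle point and the energies at ωB97X-D3/def2-TZVP are the set's: electronic energies in the gas phase, each side as the set optimised it, the molecules of a side together as one complex. Ours, at B3LYP-D3(BJ)/def2-SVP on the set's geometries, are the bond orders (Wiberg, IAO basis), the IAO charges and any energy named at that level.

The hydrogen comes up for inspection at once. In the optimised structures one finds C8-H8 measuring 1.10 Å in the reactant. The saddle point has C8-H8 measuring 1.48 Å at the transition state and N4-H8 measuring 1.24 Å. For the new bond to nitrogen, the forecast of 1.35 Å for N4-H8 is 0.11 Å longer than the calculated value and counts as a hit. For reference, the finished bond appears as N4-H8 measuring 1.01 Å in the products' complex.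

Next the amide bond. The calculation has N3-C8 measuring 1.37 Å in the reactant and N3-C8 measuring 1.66 Å at the transition state. The forecast of 1.85 Å for N3-C8 is 0.19 Å longer than the calculated value.

The bond orders describe the same saddle point in another currency. The hydrogen shows a bond order of 0.48 for N4-H8 and a bond order of 0.41 for C8-H8. Set beside the amide bond, the bond order of C8-H8 at the transition state, 0.41, is smaller than that of N3-C8, 0.73. The amidine backbone shows a bond order of 1.52 for N4-C2 at the transition state and a bond order of 1.42 for C2-N3, and the carbonyl group has a bond order of 2.06 for C8-O6.

The charges tell where the electrons sit in each picture. The hydrogen appears as H8 with a charge of 0.09 e in the reactant and as H8 with a charge of 0.22 e at the transition state. The formyl carbon appears as C8 with a charge of 0.32 e in the reactant and as C8 with a charge of 0.14 e at the transition state.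

How far has each bond come, counted as a share of its own change? For the hydrogen transfer, N4-H8 has made 55% of its change in bond order, and C8-H8 has made 55% of its change in bond order. At the transition state, N4-H8 and C8-H8 are about equally far along. For the amide bond, N3-C8 has made 38% of its change in bond order at the transition state. Over the set, on average the three forming and breaking bonds stand at 49% of their change in bond order. On the look of the saddle point, the blind forecast that the transition state would be central holds: the transition state is central.

Now the energies. The two sides differ by an 11.6 kcal/mol reaction energy. The way back has a reverse barrier of 36.3 kcal/mol above the products' complex. In the forward direction the computed climb is a barrier of 47.9 kcal/mol above the reactant. As to that height, the blind forecast of 55.0 kcal/mol for the barrier lies 7.1 kcal/mol over the calculated value.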